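A: The bonds change in one ring, and the whole step is `O=[N+]([O-])c1cccc([C@H:1]2[CH:2]=[CH:3][CH2:6][S@:9](=O)[O:5]2)c1>>O=[N+]([O-])c1cccc(/[CH:1]=[CH:2]\[CH:3]=[CH2:6])c1.O=[S:9]=[O:5]`.

B: Which atoms make up that ring?

A: At the transition state the reacting atoms form a ring of six: C1, C2, C3, C6, S9 and O5. Its shape is endo.

B: Walk round the reactant as drawn. What is bonded to what?

A: C1 carries a hydrogen, the aryl ring and O5. C2 and C3 share the carbon-carbon double bond of the ring. C6 is a methylene joined to C3 and S9. S9 holds O5 and a second oxygen outside the ring, drawn with a double bond.

B: And the nitro group?

A: It stands meta to C1 on the aryl ring, and none of its bonds changes.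

B: What has to go to reach the two products?

A: C6-S9 breaks. C1-O5 breaks. The ring opens and falls into two molecules.

B: Where do the electrons end up?

A: Count three pairs round the ring. C6-C3 rises to a double bond. C3-C2 drops to a single bond. C2-C1 rises to a double bond. O5-S9 rises to a double bond.

B: So what leaves, and what stays?

A: S9 keeps both its oxygens, so sulfur dioxide leaves. The four carbons remain as a diene with the aryl ring on C1, drawn cis across the double bond between C1 and C2.

B: And the stereocentres?

A: C1 and S9 are stereocentres in the reactant, and the products as drawn have none.

B: No structure was relaxed in a solvent: each number there rests on single points at the gas-phase geometries and is set against the gas phase; energies are electronic, at B3LYP-D3(BJ)/def2-SVP, the barrier counted from the minimum at the reactant end of the path; 0.5 kcal/mol or less counts as about the same.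

A: For the step as drawn, the calculation gives a barrier of 20.5 kcal/mol in the gas phase.

B: With the conductor-like model, acetonitrile raises the barrier by 0.3 kcal/mol; toluene raises it by 0.2 kcal/mol: both count as about the same as in the gas phase.

A: With SMD, acetonitrile raises the barrier by 0.4 kcal/mol; toluene raises it by 0.3 kcal/mol: both count as about the same as in the gas phase.

B: For each solvent the two continuum models, the conductor-like one and SMD, give barriers within 0.5 kcal/mol of each other.

A: The charges are IAO charges.

B: The labelled atoms are the ring carbons C1, C2, C3 and C6, the sulfur S9 and the ring oxygen O5 as drawn: C6-S9 and C1-O5 break, C6-C3, C2-C1 and O5-S9 each rise to a double bond, and C3-C2 drops to a single bond.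

A: The labelled atoms bear about as much charge, whatever its sign, at the transition state as at the reactant end of the path.

B: Of every 100 steps computed alike whose labelled atoms bear about as much charge, signs aside, at the transition state, acetonitrile in the conductor-like model lowers the barrier in 46, leaves it about the same in 36 and raises it in 18: this step is one of the 36 with about the same barrier; in SMD acetonitrile leaves this step's barrier about the same.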